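Here is the step as drawn: `CC(=O)N(C)[C:7]1=[CH:9][C@@H:1](C)[O:8][C:5](=O)[CH2:2]1>>CC(=O)N(C)[C:7](/[CH:9]=[CH:1]/C)=[CH2:2].O=[C:5]=[O:8]`.

I read the groups first. C7 carries an amide nitrogen, and that nitrogen bears a methyl group and an acetyl group. C9 carries a hydrogen and is double-bonded to C7. C1 next to it carries a methyl group and a hydrogen. O8 links C1 to C5. C5 is a carbonyl carbon with its own outer oxygen. C2 is a methylene between C5 and C7. The reactant is a ring of six atoms.

The step drawn here, read from left to right, is a retro-hetero-Diels-Alder loss of carbon dioxide from a 3,6-dihydro-2-pyranone to a diene.

Now I list the changes. C2-C5 breaks. C1-O8 breaks. C5 leaves with O8 and its outer oxygen as carbon dioxide, and O8-C5 rises to a double bond. C2-C7 rises to a double bond. C9-C1 rises to a double bond. C7-C9 drops to a single bond. In the open chain, the amide group stays on C7, the methyl group stays on C1, and C2 is a methylene end.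

That settles the drawing. The saddle point and the minima on both sides were optimised at B3LYP-D3(BJ)/def2-SVP. Every other level here is a single point on those geometries. Unless something else is named, an energy here is an electronic energy at B3LYP-D3(BJ)/def2-SVP in the gas phase, and a barrier is counted from the reactant at its lowest located minimum.

My questions are plain. What does a change of level do to the barrier while the geometries stay as they are? Which way does each shift go, and by how much? Which sign does the reaction energy carry at each level?

I take the level that differs in its basis set first. Set against B3LYP-D3(BJ)/def2-SVP, B3LYP-D3(BJ)/6-31G(d)//B3LYP-D3(BJ)/def2-SVP moves the barrier, counted from the reactant at its lowest located minimum, by 0.6 kcal/mol, which counts as about the same, both in electronic energy in the gas phase. Next I change both parts of the name. Set against B3LYP-D3(BJ)/def2-SVP, ωB97X-D/6-311+G(d,p)//B3LYP-D3(BJ)/def2-SVP raises the barrier, counted from the reactant at its lowest located minimum, by 3.5 kcal/mol, both in electronic energy in the gas phase.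

That gives me the shifts. Now I want the barriers themselves, in the same order, with the geometry's own level at the head. With the saddle point and the minima on both sides kept as optimised at B3LYP-D3(BJ)/def2-SVP, the barrier in electronic energy above the reactant at its lowest located minimum in the gas phase comes to 28.7 kcal/mol at B3LYP-D3(BJ)/def2-SVP, 28.1 kcal/mol at B3LYP-D3(BJ)/6-31G(d) and 32.2 kcal/mol at ωB97X-D/6-311+G(d,p).

Now I turn to the two ends of the step, the open chain with carbon dioxide set against the ring. I begin with a reaction energy in electronic energy between the separate, relaxed molecules of the two sides at B3LYP-D3(BJ)/def2-SVP in the gas phase that comes to 1.5 kcal/mol. Next comes a reaction energy in electronic energy between the separate, relaxed molecules of the two sides at B3LYP-D3(BJ)/6-31G(d)//B3LYP-D3(BJ)/def2-SVP in the gas phase that comes to 2.5 kcal/mol. The last entry is a reaction energy in electronic energy between the separate, relaxed molecules of the two sides at ωB97X-D/6-311+G(d,p)//B3LYP-D3(BJ)/def2-SVP in the gas phase that comes to -0.3 kcal/mol.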